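Which bonds change in the step `CC(=O)N(C)[C:9]1=[CH:3][CH:8]=[C:4](C)[CH2:6][S:10](=O)(=O)[CH2:5]1>>CC(=O)N(C)[C:9](/[CH:3]=[CH:8]\[C:4](C)=[CH2:6])=[CH2:5].O=[S:10]=O`, and how far apart do its two barriers stand?

The sulfur atom S10 carries two oxygens and sits in a seven-membered ring between two methylene carbons, C5 and C6, each with two hydrogens. C5 is attached to C9, a ring carbon that bears an amide nitrogen; that nitrogen also carries a methyl group and an acetyl group. C6 is attached to C4, a ring carbon that bears a methyl group. C3 and C8 stand between C9 and C4, each with one hydrogen. The ring of the reactant `CC(=O)N(C)[C:9]1=[CH:3][CH:8]=[C:4](C)[CH2:6][S:10](=O)(=O)[CH2:5]1` holds two carbon-carbon double bonds, C3-C9 and C4-C8, linked through C8-C3.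

As drawn, from left to right, this step is a cheletropic loss of sulfur dioxide from a 2,7-dihydrothiepine 1,1-dioxide to a hexa-1,3,5-triene whose middle double bond is cis along the chain.

Two bonds break, C6-S10 and C5-S10, and the ring opens. S10 departs with its two oxygens as `O=S=O`, bonded to no carbon. The open chain `[CH2:6]=[C:4](C)/[CH:8]=[CH:3]\[C:9](=[CH2:5])N(C)C(C)=O` is the other product. In it, C9-C5 rises to a double bond, C6-C4 rises to a double bond and C8-C3 rises to a double bond, while C3-C9 drops to a single bond and C4-C8 drops to a single bond. C5 and C6 are now methylene ends of the chain, each bearing two hydrogens and a double bond to carbon.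

The two barriers told here count from the reactant at its lowest located minimum; in this class one molecule passes through the saddle point; all at B3LYP-D3(BJ)/def2-SVP, geometries and harmonic frequencies too, as an ideal gas at 298.15 K and 1 atm. To the electronic barrier are added the changes in zero-point energy and thermal enthalpy and the entropy term, which is minus the temperature times the change in entropy. This step's barrier is 19.9 kcal/mol in electronic energy and 17.2 kcal/mol in free energy: a correction of -2.7 kcal/mol. -0.8 kcal/mol is the entropy term by itself: translation and nearly all rotation of the single molecule carry through to the saddle point unchanged. The class is counted over 109 steps: their median correction is -4.0 kcal/mol, and four in five of them fall between -4.7 kcal/mol and -3.1 kcal/mol; the step told here lies over that range. On a further step of the class take 4.0 kcal/mol off the electronic barrier and keep a margin of 0.9 kcal/mol: that held in at least four of five counted steps. Here: 19.9 kcal/mol less 4.0 kcal/mol leaves 15.9 kcal/mol, against 17.2 kcal/mol computed: 1.3 kcal/mol apart, outside the margin. This step's electronic barrier is better taken from ωB97M-V/def2-TZVP, which on the same geometries gives 35.3 kcal/mol.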